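Student: How high is the barrier of this step, and which of the many numbers quoted for one saddle point counts as the barrier?

Tutor: Let us begin with the structures and take the numbers one at a time. The reaction as drawn is `FC(F)(F)[C:5]#[N+:9][N-:4]c1ccccc1.C1CC1[C:1]#[CH:7]>>FC(F)(F)[c:5]1[n:9][n:4](-c2ccccc2)[cH:7][c:1]1C1CC1`. On the left, C5 carries a trifluoromethyl group and is triply bonded to N9, which bears a formal plus charge. N9 is joined to N4, which bears a formal minus charge and carries a phenyl ring. In the other partner, C1 carries a cyclopropyl group, and C7 carries a hydrogen. Two bonds form, C5-C1 and N4-C7, and the reacting atoms make a ring of five atoms.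

The step drawn here, read from left to right, is a 1,3-dipolar cycloaddition of a nitrile imine to an alkyne.

From these structures, what could one anticipate? The forecaster reasoned that the chain of C5, N9 and N4 must bend from its linear shape, and that an alkyne would not be an especially reactive partner. It reasoned that these two points would put a barrier above the complex. The forecaster also reasoned that two strong sigma bonds and the new ring would replace two weak pi bonds, so the reaction should release energy.

Now we need a convention for the numbers. The setting, unless another is named: electronic energy, ωB97M-V/def2-TZVP//B3LYP-D3(BJ)/def2-SVP, the gas phase, with a barrier measured from the complex of the two partners. The calculation finds a barrier that comes to 12.6 kcal/mol in electronic energy above the complex of the two partners at ωB97M-V/def2-TZVP//B3LYP-D3(BJ)/def2-SVP in the gas phase. On the height of that climb: the blind forecast of 13.0 kcal/mol for the barrier in electronic energy above the complex of the two partners at ωB97M-V/def2-TZVP//B3LYP-D3(BJ)/def2-SVP in the gas phase came out 0.4 kcal/mol too high, which counts as a hit.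

Next we keep the same saddle point and change the kind of energy, one kind at a time. Adding zero-point energy brings a barrier that comes to 12.4 kcal/mol in electronic energy with zero-point energy above the complex of the two partners at ωB97M-V/def2-TZVP//B3LYP-D3(BJ)/def2-SVP in the gas phase. Enthalpy gives a barrier that comes to 11.5 kcal/mol in enthalpy above the complex of the two partners at ωB97M-V/def2-TZVP//B3LYP-D3(BJ)/def2-SVP in the gas phase.

The next kind is the gap between the saddle point and its starting state once heat and entropy are both counted. The harmonic treatment gives a barrier that comes to 15.1 kcal/mol in free energy (harmonic, 1 atm) above the complex of the two partners at ωB97M-V/def2-TZVP//B3LYP-D3(BJ)/def2-SVP in the gas phase. Treating the low modes after Grimme gives a barrier that comes to 13.8 kcal/mol in free energy (low modes after Grimme, 1 atm) above the complex of the two partners at ωB97M-V/def2-TZVP//B3LYP-D3(BJ)/def2-SVP in the gas phase. With the other standard state, the harmonic treatment has a barrier that comes to 15.1 kcal/mol in free energy (harmonic, 1 M) above the complex of the two partners at ωB97M-V/def2-TZVP//B3LYP-D3(BJ)/def2-SVP in the gas phase. The low-mode treatment in that state has a barrier that comes to 13.8 kcal/mol in free energy (low modes after Grimme, 1 M) above the complex of the two partners at ωB97M-V/def2-TZVP//B3LYP-D3(BJ)/def2-SVP in the gas phase.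

Now go back to the electronic energy, leave the geometries alone, and change only the level of theory. On the geometries optimised at B3LYP-D3(BJ)/def2-SVP, the saddle point's and those of the minima on both sides, the barrier in electronic energy above the complex of the two partners in the gas phase comes to 9.9 kcal/mol at B3LYP-D3(BJ)/def2-SVP, 8.6 kcal/mol at B3LYP-D3(BJ)/6-31G(d), 14.0 kcal/mol at M06-2X/def2-TZVP, 13.7 kcal/mol at ωB97X-D/def2-TZVP and 12.6 kcal/mol at ωB97M-V/def2-TZVP. Set against the level of the geometries, the other levels can be read one by one. For the smaller basis set, from B3LYP-D3(BJ)/def2-SVP to B3LYP-D3(BJ)/6-31G(d)//B3LYP-D3(BJ)/def2-SVP the barrier, counted from the complex of the two partners, falls by 1.3 kcal/mol; both barriers are in electronic energy in the gas phase. Next, from B3LYP-D3(BJ)/def2-SVP to M06-2X/def2-TZVP//B3LYP-D3(BJ)/def2-SVP the barrier, counted from the complex of the two partners, rises by 4.1 kcal/mol; both barriers are in electronic energy in the gas phase. Finally, from B3LYP-D3(BJ)/def2-SVP to ωB97X-D/def2-TZVP//B3LYP-D3(BJ)/def2-SVP the barrier, counted from the complex of the two partners, rises by 3.8 kcal/mol; both barriers are in electronic energy in the gas phase.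

That leaves the question of where the step leads, once both new bonds stand in the ring. The path ends with a reaction energy of -110.3 kcal/mol in electronic energy between the minima at the two ends of the path at ωB97M-V/def2-TZVP//B3LYP-D3(BJ)/def2-SVP in the gas phase. Beside it stands a reaction energy of -105.4 kcal/mol in electronic energy between the minima at the two ends of the path at B3LYP-D3(BJ)/def2-SVP in the gas phase. The blind forecast of -72.0 kcal/mol for the reaction energy in electronic energy between the minima at the two ends of the path at ωB97M-V/def2-TZVP//B3LYP-D3(BJ)/def2-SVP in the gas phase came out 38.3 kcal/mol too high.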